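Which bonds change when this sulfonium ylide gives an alkene and a sulfide? The groups at the reacting atoms can be read straight from the drawing: `CC[S+:1]([CH2:4][CH3:7])[CH-:8]c1cc(F)cc(F)c1>>[CH2:7]=[CH2:4].CC[S:1][CH2:8]c1cc(F)cc(F)c1`. The step drawn here, read from left to right, is an alpha',beta elimination of a free sulfonium ylide over five centres, the ylide carbon taking the beta hydrogen, giving an alkene and a sulfide.

In the reactant, S1 bears a formal positive charge and three carbon substituents: C4 of one ethyl group, the methylene carbon of a second ethyl group, and C8. C8 bears a formal negative charge, one hydrogen and a phenyl ring with fluorine at both meta positions. C4 is a methylene carbon bonded to S1 and C7, and C7 is a methyl carbon, with H7 among its three hydrogens. On the product side stand two neutral molecules. One is ethene, `[CH2:7]=[CH2:4]`, made up of C4 and C7. The other is the sulfide `CC[S:1][CH2:8]c1cc(F)cc(F)c1`, in which S1 is bonded to an ethyl group and to C8, and C8 holds two hydrogens and the fluorinated ring. One bond forms and two break. H7 passes from C7 to C8: H7-C8 is the new bond, and H7-C7 is lost. C4-S1 breaks as well, and C7-C4 rises to a double bond.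

One set of geometries, optimised at B3LYP-D3(BJ)/def2-SVP, serves both levels; by reaction energy is meant the difference between the separate, relaxed molecules of the two sides; the energies are electronic, in the gas phase. This step's reaction energy is -17.7 kcal/mol at B3LYP-D3(BJ)/def2-SVP and -16.5 kcal/mol at B3LYP-D3(BJ)/def2-TZVP: the reaction energy shifts by +1.2 kcal/mol. In this class, with 62 steps counted, the same change of level shifts the reaction energy by +1.6 kcal/mol in the median, by +0.6 kcal/mol to +2.6 kcal/mol in eight of ten; this step is not among those counted; it lies inside that span. With a further step of this class in hand, the class's rule gives that step's reaction energy at B3LYP-D3(BJ)/def2-TZVP as the one at B3LYP-D3(BJ)/def2-SVP plus 1.6 kcal/mol, allowing 1.0 kcal/mol, that span's farthest reach from its median; what the margin covers is the shift's spread among the counted steps, not the error of either level; a margin of more than half the median (1.0 kcal/mol on 1.6 kcal/mol) leaves the sign of the shift settled in eight cases of ten and its size open between +0.6 kcal/mol and +2.6 kcal/mol: what carries over is which way, not how far. On this step: -17.7 kcal/mol plus 1.6 kcal/mol gives -16.1 kcal/mol; the value computed at B3LYP-D3(BJ)/def2-TZVP is -16.5 kcal/mol, 0.4 kcal/mol away, inside the margin; taken over unchanged, the value at B3LYP-D3(BJ)/def2-SVP would lie 1.2 kcal/mol from the one at B3LYP-D3(BJ)/def2-TZVP.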